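The ring of atoms in which the bonds change holds five members at the saddle point, and the reaction as drawn shows where they come from: `CCC/[C:9](C)=[S+:3]/[O-:2].FC(F)(F)[C:6]#[CH:1]>>CCC[C@:9]1(C)[S:3][O:2][C:6](C(F)(F)F)=[CH:1]1`. The left partner, `CCC/[C:9](C)=[S+:3]/[O-:2]`, has a carbon, C9, that carries a methyl group and a propyl group and is double-bonded to S3, and S3 in turn carries O2. As drawn, S3 bears a formal plus charge and O2 a formal minus charge. That partner brings a chain of three atoms to the ring, with C9 and O2 as its two ends. The right partner, `[CH:1]#[C:6]C(F)(F)F`, is a terminal alkyne: C1 carries the hydrogen, C6 carries the trifluoromethyl group, and a triple bond joins them. It brings two atoms. Now read the product, `CCC[C@@:9]1(C)[CH:1]=[C:6](C(F)(F)F)[O:2][S:3]1`, and see how the ends are joined. C9 is bonded to C1 and O2 is bonded to C6, so the trifluoromethyl group stands on the carbon that carries oxygen, and the hydrogen stands on the carbon next to C9. Those are the two new bonds: C9-C1 forms and O2-C6 forms. C9-S3 drops to a single bond, and C1-C6 drops to a double bond. S3-O2 is drawn as a single bond on both sides of the arrow. The product has no formal charges as drawn, and going round its ring of five atoms one meets C9, S3, O2, C6 and C1. C9 now carries four different groups: the methyl group, the propyl group, S3 and C1. Nothing leaves, so every atom of both partners is still there in the product. How high is the barrier to this ring closure?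

Each number in a solvent rests on single points at the gas-phase geometries, in electronic energy at B3LYP-D3(BJ)/def2-SVP, and is set against the gas phase; the barrier is counted from the complex of the two partners; up to 0.5 kcal/mol counts as about the same. The calculation finds a barrier of 16.6 kcal/mol in the gas phase for this ring closure. In the conductor-like model acetonitrile raises the barrier by 1.3 kcal/mol and toluene raises it by 0.7 kcal/mol. In SMD acetonitrile raises the barrier by 0.5 kcal/mol and toluene raises it by 0.2 kcal/mol: both count as about the same as in the gas phase. For acetonitrile SMD leaves the barrier 0.8 kcal/mol below the conductor-like model's, the larger of the two gaps between the models. Charges are IAO charges. The labelled atoms are the five ring atoms as drawn, C9, S3, O2, C6 and C1, and the bonds that change at them are C9-C1, O2-C6, C9-S3, C1-C6 and S3-O2. Signs aside, the labelled atoms bear 0.37 e less charge at the transition state than at the reactant end of the path. Of every 100 steps computed alike whose labelled atoms bear over 0.10 e less charge, signs aside, at the transition state, acetonitrile in the conductor-like model lowers the barrier in 31, leaves it about the same in 36 and raises it in 33: this step is one of the 33 with the higher barrier; in SMD acetonitrile leaves this step's barrier about the same.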